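Groups first, reading straight off the drawing: `CC[C:7]#[N+:6][N-:8]C.c1csc([CH:5]=[O:2])c1>>CC[C:7]1=[N:6][N:8](C)[C@H:5](c2cccs2)[O:2]1`. On the left, C7 carries an ethyl group and N8 carries a methyl group. N6 stands between C7 and N8 and bears no group of its own. C7 is triple-bonded to N6, and the formal charges sit on the nitrogens: plus on N6, minus on N8. The other molecule is an aldehyde on a thiophene ring. Its carbon, C5, is double-bonded to O2 and carries one hydrogen and the thiophene ring, attached through the ring carbon next to sulfur. O2 has no other neighbour.

The step drawn here, read from left to right, is a 1,3-dipolar cycloaddition of a nitrile imine to a carbonyl group.

Now the bookkeeping, molecule by molecule. Two bonds form, both between the partners: C7-O2 and N8-C5. So the ethyl-bearing carbon of the nitrile imine picks up the aldehyde oxygen, and the methyl-bearing nitrogen picks up the aldehyde carbon. Nothing drawn breaks outright. C7-N6 drops to a double bond, and O2-C5 drops to a single bond. N6-N8 is drawn as a single bond on both sides of the arrow, so the drawing alone says nothing about it.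

The product is `CC[C:7]1=[N:6][N:8](C)[C@H:5](c2cccs2)[O:2]1`, a five-membered ring made of C7, N6, N8, C5 and O2, with the thiophene ring hanging off it as a substituent. It is drawn with no formal charges, so the plus and minus of the left side are gone. Going round the product: C7 keeps its ethyl group and now has three neighbours, namely the ethyl carbon, N6 and O2. N8 keeps its methyl group and also has three neighbours, adding C5 to N6 and the methyl carbon. C5 goes from three neighbours to four: O2, N8, the thiophene carbon and its hydrogen. It is drawn as a stereocentre with a defined configuration.

At the saddle point the reacting atoms form a ring of five atoms: C7, O2, C5, N8 and N6, in that order around it.

A bond's progress is the share made of its change in Wiberg bond order from end to end of the path; the energies, electronic, in the gas phase, at B3LYP-D3(BJ)/def2-SVP, count from the complex of the two partners. The step has a barrier of 7.9 kcal/mol and a reaction energy of -42.9 kcal/mol. The saddle point in numbers: C7-O2 2.13 Å (bond order 0.22) and N8-C5 2.14 Å (bond order 0.32). 26%: so far, on the mean, the two forming bonds have come at the saddle point; over 54 steps of the class, computed alike, the median is 26%, and the middle eight tenths run from 25% to 29%: this step lies at that median. Halved at the median of their reaction energies, -42.9 kcal/mol, these steps show a median of 26% at the saddle points of the more downhill half and of 27% in the other half: within a point of each other: in this class the two halves do not part; this step is of the more downhill half. From class to class: of the 154 classes computed alike, the third whose median reaction energies are the most downhill (-108.0 kcal/mol to -35.0 kcal/mol) has its classes' saddle points at a median of 26%, the middle third 39%, the third at the uphill end (-10.0 kcal/mol to +38.3 kcal/mol) 51%; this step's class, at -42.9 kcal/mol, is of the first third; for related steps textbooks know this direction, the more downhill the earlier the saddle point, as the Hammond postulate. Eight of ten or more of the steps of this step's class keep within 3 points of its median; allow for as much on a next step of the class. For steps much like this one the more reliable ωB97M-V/def2-TZVP puts the reaction energy about 10 kcal/mol lower than B3LYP-D3(BJ)/def2-SVP does, which would make it about -53 kcal/mol for this step. At ωB97M-V/def2-TZVP the median reaction energy for this step's class would be about -51 kcal/mol in place of -42.9 kcal/mol.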